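In `[O:7]=[C:2]1[C@H:3]2CC[C@@H:6]1[CH:5]=[C:8]2c1cccnc1` a pyridine ring is attached to C8, one end of the double bond C5-C8. C8 is bonded to the bridgehead C3, and C5 to the bridgehead C6. The carbonyl carbon C2, with its oxygen O7, bridges C3 and C6 across a six-membered ring, and two methylene groups link those same bridgeheads on the other side.

What has to happen for carbon monoxide to leave? Two bonds break, C6-C2 and C3-C2. C6-C5 rises to a double bond, C8-C3 rises to a double bond, C2-O7 rises to a triple bond, and C5-C8 drops to a single bond. Left beside `[C-]#[O+]` is the diene `[CH:6]1=[CH:5][C:8](c2cccnc2)=[CH:3]CC1`, with the pyridine ring still attached to C8.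

At which level was this step located? The saddle point and the minima on both sides were optimised at B3LYP-D3(BJ)/def2-SVP, and every other level here is a single point on those geometries. How far does the barrier differ from level to level, and what becomes of the reaction energy? What follows is electronic energy at B3LYP-D3(BJ)/def2-SVP in the gas phase wherever nothing else is named, with each barrier counted from the reactant at its lowest located minimum.

Four single-point levels stand beside that one, in two pairs; each pair keeps one functional and changes the basis set. What does going to each of them do to the barrier? For the first, in electronic energy in the gas phase, the change from B3LYP-D3(BJ)/def2-SVP to M06-2X/6-311+G(d,p)//B3LYP-D3(BJ)/def2-SVP moves the barrier, counted from the reactant at its lowest located minimum, by 0.7 kcal/mol, which counts as about the same. For the second, in electronic energy in the gas phase, the change from B3LYP-D3(BJ)/def2-SVP to M06-2X/def2-TZVP//B3LYP-D3(BJ)/def2-SVP moves the barrier, counted from the reactant at its lowest located minimum, by 0.7 kcal/mol, which counts as about the same. In the other pair, in electronic energy in the gas phase, the change from B3LYP-D3(BJ)/def2-SVP to PBE0-D3(BJ)/def2-SVP//B3LYP-D3(BJ)/def2-SVP raises the barrier, counted from the reactant at its lowest located minimum, by 6.8 kcal/mol. For its second member, in electronic energy in the gas phase, the change from B3LYP-D3(BJ)/def2-SVP to PBE0-D3(BJ)/def2-TZVP//B3LYP-D3(BJ)/def2-SVP raises the barrier, counted from the reactant at its lowest located minimum, by 4.3 kcal/mol.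

And how high is the barrier itself at each level? The barrier in electronic energy above the reactant at its lowest located minimum in the gas phase, always with the saddle point and the minima on both sides as optimised at B3LYP-D3(BJ)/def2-SVP, comes to 34.8 kcal/mol at B3LYP-D3(BJ)/def2-SVP, 35.5 kcal/mol at M06-2X/6-311+G(d,p), 35.4 kcal/mol at M06-2X/def2-TZVP, 41.5 kcal/mol at PBE0-D3(BJ)/def2-SVP and 39.0 kcal/mol at PBE0-D3(BJ)/def2-TZVP.

What separates the two sides of the step at each level? The calculation starts with an 11.6 kcal/mol reaction energy in electronic energy between the separate, relaxed molecules of the two sides at B3LYP-D3(BJ)/def2-SVP in the gas phase. Next come a 7.1 kcal/mol reaction energy in electronic energy between the separate, relaxed molecules of the two sides at M06-2X/6-311+G(d,p)//B3LYP-D3(BJ)/def2-SVP in the gas phase and a 6.1 kcal/mol reaction energy in electronic energy between the separate, relaxed molecules of the two sides at M06-2X/def2-TZVP//B3LYP-D3(BJ)/def2-SVP in the gas phase. The last pair consists of a 22.4 kcal/mol reaction energy in electronic energy between the separate, relaxed molecules of the two sides at PBE0-D3(BJ)/def2-SVP//B3LYP-D3(BJ)/def2-SVP in the gas phase and a 17.8 kcal/mol reaction energy in electronic energy between the separate, relaxed molecules of the two sides at PBE0-D3(BJ)/def2-TZVP//B3LYP-D3(BJ)/def2-SVP in the gas phase.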